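The forecaster thought first of a methyl group walking across a three-carbon chain. The drawn structures say as much. In the reactant `N/[C:1](O)=[C:5](\N)[C:6](=[O:2])[CH3:9]` the methyl carbon C9 is attached to the carbonyl carbon C6. C6 is joined to C5, which bears an amino group. C5 is double-bonded to C1, which carries an amino and a hydroxyl group. In the product `N[C@@:1](O)([C:5](N)=[C:6]=[O:2])[CH3:9]` C9 sits on C1. C9-C6 breaks and C9-C1 forms. C1-C5 drops to a single bond and C5-C6 rises to a double bond, so that C5, C6 and O2 stand in a cumulated row.

The forecaster pictured a saturated carbon partly bonded to two centres at once, with no lone pair of a heteroatom lending help at the migrating end. The forecaster reasoned that such a bridging methyl would be costly to hold, and that the conjugated system fed by the amino and hydroxyl groups would have to be dismantled on the way. It thought, too, that a C1 made rich in electrons by its neighbours (probably a mistaken premise, as this β carbon of the enone is the electron-poor end of the double bond) should be a poor partner for a methyl with some anionic character, and that this would add to the cost. From all this a very high barrier was expected. The forecaster judged the product to be the less stable side, and it reasoned that the transition state should therefore be late. The new bond was accordingly expected to be shorter than the old one at the saddle point. The forecaster argued that a methyl bridging two carbons could not be very lopsided, so the two distances should lie close to each other.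

Now the calculation, beginning with the geometry. The path itself is simple: the path runs in one stage. C9, C1, C5 and C6 make up the four-membered ring of the saddle point, and O2 stands outside it. The departing bond starts with C9-C6 at 1.53 Å at the reactant end of the path. The optimised saddle point has C9-C1 at 2.16 Å at the transition state, and the forecast of 2.05 Å for C9-C1 is 0.11 Å shorter than the calculated value and counts as a hit. The other contact of the methyl carbon is C9-C6 at 2.10 Å; here the forecast of 2.20 Å for C9-C6 is 0.10 Å longer than the calculated value and counts as a hit. The guess that the new bond would be shorter than the old one, however, does not hold.

How far have the two bonds come? A convention is needed for that question: charges are IAO charges and bond orders are Wiberg bond orders in the IAO basis, at B3LYP-D3(BJ)/def2-SVP. By this count C9-C1 stands at 39% of its change in bond order at the transition state, and C9-C6 stands at 63% of its change in bond order. For the pair, the two forming and breaking bonds have made 51% of their change in bond order on average. On the position of the saddle point, the blind forecast that the transition state would be late does not hold: this is a central transition state.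

The height of the saddle point remains. Throughout, energies are given in electronic energy at ωB97M-V/def2-TZVP//B3LYP-D3(BJ)/def2-SVP in the gas phase, unless something else is named, and a barrier is counted from the minimum at the reactant end of the path. The climb comes out as a barrier of 72.3 kcal/mol in electronic energy above the minimum at the reactant end of the path at ωB97M-V/def2-TZVP//B3LYP-D3(BJ)/def2-SVP in the gas phase. The blind forecast of 65.0 kcal/mol for the barrier in electronic energy above the minimum at the reactant end of the path at ωB97M-V/def2-TZVP//B3LYP-D3(BJ)/def2-SVP in the gas phase lies 7.3 kcal/mol under the calculated value.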